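Which bonds have to be made and broken in `C[N-:5][N+:4]#[C:8]C(F)(F)F.C[Se][CH:2]=[CH2:7]>>C[Se][C@@H:2]1[C:8](C(F)(F)F)=[N:4][N:5](C)[CH2:7]1`?

The step drawn here, read from left to right, is a 1,3-dipolar cycloaddition of a nitrile imine to an alkene.

What does each molecule bring to the reacting atoms? The nitrile imine `C[N-:5][N+:4]#[C:8]C(F)(F)F` is an open chain of C8, N4 and N5. C8 bears a trifluoromethyl group and is joined to N4 by a triple bond. N4 carries the formal positive charge and is joined to N5 by a single bond. N5 carries the formal negative charge and a methyl group. The alkene `C[Se][CH:2]=[CH2:7]` has its double bond between C2 and C7. C2 bears one hydrogen and a methylseleno group, attached through selenium. C7 is the methylene end of the alkene and bears two hydrogens.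

Which atoms become joined? Two bonds form. C8-C2 forms between the carbon of the nitrile imine that bears the trifluoromethyl group and the alkene carbon that bears selenium. N5-C7 forms between the methylated nitrogen and the methylene end.

What becomes of the bonds already present? C2-C7 drops to a single bond. C8-N4, a triple bond in the nitrile imine, is drawn as a double bond in the product. Every atom of both molecules stands in the product, and the product is drawn with no formal charges.

What is new in the product? It holds a ring of five atoms, running C2, C8, N4, N5, C7 and closed by the two new bonds. C2 now bears the methylseleno group and one hydrogen, and it is a stereocentre, drawn in one configuration. C8 keeps the trifluoromethyl group, N5 keeps the methyl group, and C7 is a ring methylene.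

B3LYP-D3(BJ)/def2-SVP, gas phase, for energies, geometries and harmonic frequencies alike; in this class two molecules meet at the saddle point, and both barriers count from the separated molecules. Added here is the change in zero-point energy, the energy that a molecule's vibrations keep even at absolute zero. A correction of +0.9 kcal/mol leads from 2.7 kcal/mol in electronic energy to 3.6 kcal/mol with zero-point energy. Four in five of 176 counted reactions of the class show a correction from +0.8 kcal/mol to +1.6 kcal/mol, median +1.4 kcal/mol. A margin of 0.6 kcal/mol around the electronic barrier plus 1.4 kcal/mol took in at least four in five of these reactions: keep it for a further reaction. This reaction's own sum, 4.1 kcal/mol, misses the computed 3.6 kcal/mol by 0.5 kcal/mol: inside the margin.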